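`c1ccc(C[NH2+:7][BH3-:4])cc1.C[CH:2]=[O:5]`

Structures first. N7 holds a benzyl group, H7 and one further hydrogen, and it is bonded to B4, which holds H4 and two further hydrogens. As drawn, N7 carries a formal plus charge and B4 a formal minus charge. In the partner, C2 holds a methyl group and one hydrogen and is double-bonded to O5. The whole reaction: `c1ccc(C[NH2+:7][BH3-:4])cc1.C[CH:2]=[O:5]>>c1ccc(C[NH:7][BH2:4])cc1.C[CH2:2][OH:5]`.

The step drawn here, read from left to right, is a transfer of two hydrogens from an amine borane to a carbonyl group.

Reading the drawing, H4-C2 and H7-O5 form, H7-N7 and B4-H4 break, and C2-O5 drops to a single bond.

The forecaster reasoned that the hydrogens on boron would be hydridic and that those on nitrogen would be acidic. That polarity should suit a carbonyl with an electrophilic carbon and a basic oxygen. The forecaster expected the effects of the benzyl group to roughly cancel, and the methyl group on C2 should make the barrier a bit greater. The forecaster reasoned that both hydrogens would move together and that no fully charged intermediate would appear. That should keep the barrier down. For the reaction energy, the strong new oxygen-hydrogen bond and the weak carbonyl pi bond should make the step clearly downhill. The product on the boron side should gain dative pi stabilization, and the forecaster thought the lost charge separation of the adduct would temper this.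

Now, how high is the saddle point? The level is ωB97M-V/def2-TZVP//B3LYP-D3(BJ)/def2-SVP in the gas phase and the energies are given in electronic energy, unless something else is named; a barrier is counted from the separated molecules. The bare climb comes to a barrier of 5.5 kcal/mol in electronic energy above the separated molecules at ωB97M-V/def2-TZVP//B3LYP-D3(BJ)/def2-SVP in the gas phase. The blind forecast of 21.0 kcal/mol for the barrier in electronic energy above the separated molecules at ωB97M-V/def2-TZVP//B3LYP-D3(BJ)/def2-SVP in the gas phase came out 15.5 kcal/mol too high.

Next on the ladder comes a barrier of 5.5 kcal/mol in electronic energy with zero-point energy above the separated molecules at ωB97M-V/def2-TZVP//B3LYP-D3(BJ)/def2-SVP in the gas phase. Enthalpy brings a barrier of 4.5 kcal/mol in enthalpy above the separated molecules at ωB97M-V/def2-TZVP//B3LYP-D3(BJ)/def2-SVP in the gas phase. Moving to free energy, the climb stands at a barrier of 18.2 kcal/mol in free energy (harmonic, 1 atm) above the separated molecules at ωB97M-V/def2-TZVP//B3LYP-D3(BJ)/def2-SVP in the gas phase.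

The treatment of low modes after Grimme gives each vibration an entropy between that of a harmonic oscillator and that of a free rotor, the softer the vibration the closer to the rotor, while zero-point energy and enthalpy stay harmonic. That treatment gives a barrier of 18.6 kcal/mol in free energy (low modes after Grimme, 1 atm) above the separated molecules at ωB97M-V/def2-TZVP//B3LYP-D3(BJ)/def2-SVP in the gas phase. Switching the standard state gives a barrier of 16.3 kcal/mol in free energy (harmonic, 1 M) above the separated molecules at ωB97M-V/def2-TZVP//B3LYP-D3(BJ)/def2-SVP in the gas phase. Its counterpart for the soft modes is a barrier of 16.7 kcal/mol in free energy (low modes after Grimme, 1 M) above the separated molecules at ωB97M-V/def2-TZVP//B3LYP-D3(BJ)/def2-SVP in the gas phase.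

Now the zero of the count. The two partners also form a complex, and from that minimum the calculation has a barrier of 15.5 kcal/mol in electronic energy above the complex of the two partners at ωB97M-V/def2-TZVP//B3LYP-D3(BJ)/def2-SVP in the gas phase. The same start yields a barrier of 12.9 kcal/mol in enthalpy above the complex of the two partners at ωB97M-V/def2-TZVP//B3LYP-D3(BJ)/def2-SVP in the gas phase. For the Grimme treatment it yields a barrier of 15.8 kcal/mol in free energy (low modes after Grimme, 1 atm) above the complex of the two partners at ωB97M-V/def2-TZVP//B3LYP-D3(BJ)/def2-SVP in the gas phase.

Now where the step leads. The blind forecast of -16.0 kcal/mol for the reaction energy in electronic energy between the separate, relaxed molecules of the two sides at ωB97M-V/def2-TZVP//B3LYP-D3(BJ)/def2-SVP in the gas phase came out 4.3 kcal/mol too high. The step has a reaction energy in electronic energy between the separate, relaxed molecules of the two sides at ωB97M-V/def2-TZVP//B3LYP-D3(BJ)/def2-SVP in the gas phase that comes to -20.3 kcal/mol. It also has a reaction energy in electronic energy between the minima at the two ends of the path at ωB97M-V/def2-TZVP//B3LYP-D3(BJ)/def2-SVP in the gas phase that comes to -14.5 kcal/mol. It further has a reaction energy in electronic energy between the minima at the two ends of the path at B3LYP-D3(BJ)/def2-SVP in the gas phase that comes to -13.4 kcal/mol.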